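Look at which groups sit on or next to the reacting atoms in this step: `O=c1o[cH:4][cH:7][cH:2][cH:1]1.C[C:5]#[C:6]C=O>>C[C:5]1=[C:6](C=O)[C@H:1]2C(=O)O[C@@H:4]1[CH:7]=[CH:2]2`. As drawn, from left to right, this step is a Diels-Alder reaction of a 2-pyrone with an alkyne. What do you see on the pyrone `O=c1[cH:1][cH:2][cH:7][cH:4]o1`? C1 and C4 each carry one hydrogen; C1 stands next to the lactone carbonyl carbon, and C4 is bonded to the ring oxygen. And on the alkyne `C[C:5]#[C:6]C=O`? C5 bears a methyl group, and C6 bears an aldehyde group. Which bonds are new in the product `C[C:5]1=[C:6](C=O)[C@@H:1]2[CH:2]=[CH:7][C@H:4]1OC2=O`? You find C1-C6 and C4-C5: two bonds form, and none breaks. The carbon beside the lactone carbonyl carbon is thus bonded to the aldehyde-bearing carbon, and the carbon on the ring oxygen to the methyl-bearing carbon. What becomes of the bonds already there? In the pyrone, C1-C2 and C7-C4 are double bonds; each drops to a single bond, and C2-C7 rises to a double bond. C6-C5, a triple bond in the alkyne, is a double bond in the product. What does the product look like? C1 and C4 are bridgeheads, joined by three bridges of two atoms each: C2 and C7, C6 and C5, and the carbonyl carbon with the ring oxygen. All energies are electronic energies in the gas phase; a reaction energy is the difference between the separate, relaxed molecules of the two sides; both levels are run on one set of geometries, from B3LYP-D3(BJ)/def2-SVP. This step's reaction energy reads -39.6 kcal/mol at B3LYP-D3(BJ)/def2-SVP and -32.9 kcal/mol at B3LYP-D3(BJ)/def2-TZVP, a shift of +6.7 kcal/mol. For this class (389 counted steps), the median shift is +7.0 kcal/mol, with eight of ten between +6.3 kcal/mol and +8.0 kcal/mol; this step is among those counted and lies inside that span. As to a further step of the class, the reaction energy at B3LYP-D3(BJ)/def2-TZVP is estimated as the one at B3LYP-D3(BJ)/def2-SVP plus 7.0 kcal/mol, usually to within 1.0 kcal/mol, that span's farthest reach from its median; that margin is on the change of level alone. Worked on this step, -39.6 kcal/mol plus 7.0 kcal/mol makes -32.6 kcal/mol; the value computed at B3LYP-D3(BJ)/def2-TZVP is -32.9 kcal/mol; the difference, 0.3 kcal/mol, is inside the margin.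

How often such an estimate holds was counted on some computed cases of the class; for further cases it may hold less often.

This step's reaction energy is better taken from ωB97M-V/def2-TZVP, which on the same geometries gives -41.8 kcal/mol.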